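Two bonds have to change in `CN(C)C(=O)[c:4]1[c:7]([O:10][CH2:6][CH:11]=[CH2:8])cc[cH:1][cH:2]1>>CN(C)C(=O)[C@:4]1([CH2:8][CH:11]=[CH2:6])[C:7](=[O:10])C=C[CH:1]=[CH:2]1`: C4-C8 forms and O10-C6 breaks. As drawn, from left to right, this step is a Claisen-type [3,3]-sigmatropic rearrangement of an allyl vinyl or allyl aryl ether, sulfide or amine.

In the reactant, the ring carbon C7 carries the oxygen O10, and O10 holds the allyl chain C6, C11, C8. The neighbouring ring carbon C4 carries the dimethylamide group. The chain end C8 is the atom that binds to C4, and the chain end C6 is the atom that parts from O10. In the product, C4 bears both the dimethylamide group and the allyl chain, attached through C8. As drawn, C7-O10 rises to a double bond, C6-C11 rises to a double bond, C11-C8 drops to a single bond and C4-C7 drops to a single bond. Further round the carbon ring, C2-C4 drops to a single bond and C1-C2 rises to a double bond. At the saddle point, C4, C7, O10, C6, C11 and C8 form a ring of six atoms in a boat shape, and C1-C2 lies outside it.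

The saddle point and the minima on both sides were optimised at B3LYP-D3(BJ)/def2-SVP, and each other level is a single point on those geometries. How far does the barrier of this step differ from level to level, and how high does it stand at each?

Here the level is B3LYP-D3(BJ)/def2-SVP in the gas phase, energies are told in electronic energy and a barrier is measured from the reactant at its lowest located minimum, save where something else is named. Take the single points one after another, basis sets first. From B3LYP-D3(BJ)/def2-SVP to B3LYP/6-31G(d)//B3LYP-D3(BJ)/def2-SVP the barrier, counted from the reactant at its lowest located minimum, rises by 3.4 kcal/mol (this shift includes the effect of dropping the dispersion correction); both barriers are in electronic energy in the gas phase. Beside it, from B3LYP-D3(BJ)/def2-SVP to B3LYP-D3(BJ)/6-31G(d)//B3LYP-D3(BJ)/def2-SVP the barrier, counted from the reactant at its lowest located minimum, falls by 1.3 kcal/mol; both barriers are in electronic energy in the gas phase. For the next single point, from B3LYP-D3(BJ)/def2-SVP to B3LYP-D3(BJ)/def2-TZVP//B3LYP-D3(BJ)/def2-SVP the barrier, counted from the reactant at its lowest located minimum, falls by 1.3 kcal/mol; both barriers are in electronic energy in the gas phase. Two levels remain, each with a functional of its own. From B3LYP-D3(BJ)/def2-SVP to ωB97M-V/def2-TZVP//B3LYP-D3(BJ)/def2-SVP the barrier, counted from the reactant at its lowest located minimum, rises by 7.0 kcal/mol; both barriers are in electronic energy in the gas phase. Then from B3LYP-D3(BJ)/def2-SVP to ωB97X-D/6-311+G(d,p)//B3LYP-D3(BJ)/def2-SVP the barrier, counted from the reactant at its lowest located minimum, rises by 5.6 kcal/mol; both barriers are in electronic energy in the gas phase.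

As for the barriers themselves, with the saddle point and the minima on both sides kept as optimised at B3LYP-D3(BJ)/def2-SVP, the barrier in electronic energy above the reactant at its lowest located minimum in the gas phase comes to 35.1 kcal/mol at B3LYP-D3(BJ)/def2-SVP, 38.5 kcal/mol at B3LYP/6-31G(d), 33.8 kcal/mol at B3LYP-D3(BJ)/6-31G(d), 33.8 kcal/mol at B3LYP-D3(BJ)/def2-TZVP, 42.1 kcal/mol at ωB97M-V/def2-TZVP and 40.7 kcal/mol at ωB97X-D/6-311+G(d,p).

Now the reaction energies, in the same order of levels. The geometry's own level yields a 12.4 kcal/mol reaction energy at B3LYP-D3(BJ)/def2-SVP in the gas phase, in electronic energy, between the reactant and the product, each at its lowest located minimum. The first single point yields a 15.1 kcal/mol reaction energy at B3LYP/6-31G(d)//B3LYP-D3(BJ)/def2-SVP in the gas phase, in electronic energy, between the reactant and the product, each at its lowest located minimum. The next one yields an 11.5 kcal/mol reaction energy at B3LYP-D3(BJ)/6-31G(d)//B3LYP-D3(BJ)/def2-SVP in the gas phase, in electronic energy, between the reactant and the product, each at its lowest located minimum. Then comes an 11.6 kcal/mol reaction energy at B3LYP-D3(BJ)/def2-TZVP//B3LYP-D3(BJ)/def2-SVP in the gas phase, in electronic energy, between the reactant and the product, each at its lowest located minimum. The two remaining levels begin with a 9.9 kcal/mol reaction energy at ωB97M-V/def2-TZVP//B3LYP-D3(BJ)/def2-SVP in the gas phase, in electronic energy, between the reactant and the product, each at its lowest located minimum. The series closes with a 9.0 kcal/mol reaction energy at ωB97X-D/6-311+G(d,p)//B3LYP-D3(BJ)/def2-SVP in the gas phase, in electronic energy, between the reactant and the product, each at its lowest located minimum.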